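`CC[C:6](CC)=[O+:2][O-:1].N#CCC[NH2:8]`

Which bonds have to be made and broken between C6, N8, O1 and H8 in `CC[C:6](CC)=[O+:2][O-:1].N#CCC[NH2:8]>>CC[C:6](CC)([O:2][OH:1])[NH:8]CCC#N`?

The step drawn here, read from left to right, is an addition of an N-H bond across a carbonyl oxide.

What are the two molecules on the left? One is the carbonyl oxide: C6 carries a double bond to O2, O2 carries the formal positive charge, and the terminal oxygen O1 carries the formal negative charge. The other is a primary amine, whose nitrogen N8 bears H8 and one further hydrogen.

What sits at the reacting atoms? Two ethyl groups stand on C6. On N8 stands a chain of two methylene groups that ends in a cyano group.

Which bonds are new on the right, and which are gone? C6-N8 forms, and this new bond joins the two molecules into one. O1-H8 is the second new bond. N8-H8 breaks, and H8 is now bonded to oxygen. C6-O2 drops to a single bond.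

What stands on the right? The product side holds one molecule, and no atom in it has a formal charge. C6 now bears both the amine nitrogen N8 and a hydroperoxide group, attached through O2 and ending in O1 and H8. N8 is now a secondary amine nitrogen.

For both reaction energies the reactant side's energy is taken off the product side's: a difference between the separate, relaxed molecules of the two sides; everything here is at B3LYP-D3(BJ)/def2-SVP in the gas phase, the geometries and harmonic frequencies too; throughout this class two molecules become one; 298.15 K, every species an ideal gas at 1 atm; the entropy term means minus the temperature times the entropy of the product side less that of the reactant side, so lost entropy shows as a plus. A correction of +16.1 kcal/mol leads from this step's reaction energy of -44.0 kcal/mol in electronic energy to -27.9 kcal/mol in free energy. +13.4 kcal/mol is the entropy term by itself: two freely moving molecules have become one, which trades translation and rotation for vibration; zero-point energy and thermal enthalpy make up the other +2.7 kcal/mol of the correction. Taking every class together, over 30,148 computed steps in which two molecules become one, none larger than 28 non-hydrogen atoms, the median correction is +18.1 kcal/mol, four in five from +16.0 kcal/mol to +19.8 kcal/mol; for a similar step of a class not counted here the rule by the count of molecules says: add 18.1 kcal/mol to its electronic reaction energy; margin 2.1 kcal/mol. That count is mostly of cycloadditions, though, and a whole class of any kind can lie outside its margin, often at about 15 kcal/mol. In this class by itself 41 steps are counted: a median correction of +15.8 kcal/mol, with four in five from +13.9 kcal/mol to +17.2 kcal/mol; the step told here stands inside that range. To estimate the reaction energy in free energy of a further step of this class, add 15.8 kcal/mol to its electronic reaction energy and allow a margin of 1.9 kcal/mol, and at least four in five of the counted corrections lie that near the median; such a margin covers the correction alone and says nothing of how accurate either reaction energy is. For this step the estimate by the count of molecules is -25.9 kcal/mol, the computed value -27.9 kcal/mol: 2.0 kcal/mol away, inside the count's margin of 2.1 kcal/mol. By the class's median, -44.0 kcal/mol plus 15.8 kcal/mol, the estimate for this step is -28.2 kcal/mol: a gap of 0.3 kcal/mol to the computed -27.9 kcal/mol, inside the class's margin of 1.9 kcal/mol; on this step the class's rule is the closer of the two.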